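Question: for the rearrangement `Fc1cc(F)cc([C@H:6]([CH2:9][CH:1]=[CH2:8])[CH:5]=[CH2:3])c1>>Fc1cc(F)cc(/[CH:6]=[CH:5]/[CH2:3][CH2:8][CH:1]=[CH2:9])c1`, how high is the barrier, and how does that number depend on the level at which the energy is evaluated?

The atoms in which the bonds change are C3, C5, C6, C9, C1 and C8, and at the saddle point they form a ring of six atoms, which the optimised structure has in the boat shape. In the reactant `Fc1cc(F)cc([C@H:6]([CH2:9][CH:1]=[CH2:8])[CH:5]=[CH2:3])c1` the carbon C6 carries the difluorophenyl ring, the vinyl group made of C5 and C3, and the allyl group made of C9, C1 and C8. The two terminal methylene carbons, C3 and C8, are unbonded in the reactant. In the product `Fc1cc(F)cc(/[CH:6]=[CH:5]/[CH2:3][CH2:8][CH:1]=[CH2:9])c1` they are joined. The bond C8-C3 forms, and the bond C9-C6 breaks. The remaining four bonds of the six-atom chain exchange their character. C6-C5 rises to a double bond, and C1-C9 rises to a double bond. C5-C3 drops to a single bond, and C8-C1 drops to a single bond. As drawn, the new double bond of the product stands next to the difluorophenyl ring, while the other double bond remains terminal.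

Two things are open. How high is the saddle point above the reactant? What does each of the other levels give for the same quantity, when the structures are kept and only the energy is evaluated anew?

An energy needs its convention: the level is B3LYP-D3(BJ)/def2-SVP in the gas phase and the energies are given in electronic energy, unless something else is named; a barrier is counted from the reactant at its lowest located minimum. The climb to the boat saddle point comes out as a barrier of 34.2 kcal/mol in electronic energy above the reactant at its lowest located minimum at B3LYP-D3(BJ)/def2-SVP in the gas phase. The step as a whole has a -5.8 kcal/mol reaction energy in electronic energy between the separate, relaxed molecules of the two sides at B3LYP-D3(BJ)/def2-SVP in the gas phase.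

Now the other levels, one name after another. The one nearest in name keeps the basis set and leaves out the dispersion term, and here the calculation finds a barrier of 36.5 kcal/mol in electronic energy above the reactant at its lowest located minimum at B3LYP/def2-SVP//B3LYP-D3(BJ)/def2-SVP in the gas phase. Set against the geometry's own level, in electronic energy in the gas phase, the change from B3LYP-D3(BJ)/def2-SVP to B3LYP/def2-SVP//B3LYP-D3(BJ)/def2-SVP raises the barrier, counted from the reactant at its lowest located minimum, by 2.2 kcal/mol. For the two sides of the reaction, the single points yield a -7.9 kcal/mol reaction energy in electronic energy between the separate, relaxed molecules of the two sides at B3LYP/def2-SVP//B3LYP-D3(BJ)/def2-SVP in the gas phase.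

Next in the series comes the level with the other small basis set, which has a barrier of 36.4 kcal/mol in electronic energy above the reactant at its lowest located minimum at B3LYP/6-31G(d)//B3LYP-D3(BJ)/def2-SVP in the gas phase. As for the difference, in electronic energy in the gas phase, the change from B3LYP-D3(BJ)/def2-SVP to B3LYP/6-31G(d)//B3LYP-D3(BJ)/def2-SVP raises the barrier, counted from the reactant at its lowest located minimum, by 2.2 kcal/mol. The computed balance of the step is a -8.0 kcal/mol reaction energy in electronic energy between the separate, relaxed molecules of the two sides at B3LYP/6-31G(d)//B3LYP-D3(BJ)/def2-SVP in the gas phase.

The remaining level differs in both parts of its name. Its single points on the same structures show a barrier of 43.4 kcal/mol in electronic energy above the reactant at its lowest located minimum at ωB97X-D/def2-TZVP//B3LYP-D3(BJ)/def2-SVP in the gas phase, and the step has a -4.2 kcal/mol reaction energy in electronic energy between the separate, relaxed molecules of the two sides at ωB97X-D/def2-TZVP//B3LYP-D3(BJ)/def2-SVP in the gas phase. Against the starting value, in electronic energy in the gas phase, the change from B3LYP-D3(BJ)/def2-SVP to ωB97X-D/def2-TZVP//B3LYP-D3(BJ)/def2-SVP raises the barrier, counted from the reactant at its lowest located minimum, by 9.2 kcal/mol.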